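I begin with the drawing: `C[N-:1][N+:2]#[C:6]c1cc(F)cc(F)c1.COC(=O)[C:8]#[N:7]>>COC(=O)[c:8]1[n:1](C)[n:2][c:6](-c2cc(F)cc(F)c2)[n:7]1`. N1 carries a methyl group. C6 carries a phenyl ring with two fluorine atoms. N2 sits between N1 and C6. C8 carries the ester group, and N7 is the bare end of the cyano group. To keep the two molecules apart in my head, partner A is `C[N-:1][N+:2]#[C:6]c1cc(F)cc(F)c1`, which bears N1, N2 and C6, and partner B is `COC(=O)[C:8]#[N:7]`, which bears N7 and C8.

The step drawn here, read from left to right, is a 1,3-dipolar cycloaddition of a nitrile imine to a cyano group.

Now I count bonds. The product holds a ring of five atoms. C6 joins N7 and N1 joins C8, so a ring closes. Two bonds form. The drawing also has two triple bonds at the reacting sites, C6-N2 and N7-C8, and I keep an eye on both.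

I write down what is open. How close are the reacting atoms at the saddle point? Which of the two new bonds has come further? Which partner gives electrons? What does it cost to bend each partner into shape? How high is the climb, and where does the step end?

I go to the saddle point. The optimised structure has lengths of 2.17 Å for C6-N7 and 2.26 Å for N1-C8 at the transition state. For scale, the finished ring has a C6-N7 distance of 1.36 Å at the product end of the path and an N1-C8 distance of 1.37 Å. The path has a single stage.

I settle my yardstick here: charges are IAO charges and bond orders are Wiberg bond orders in the IAO basis, at B3LYP-D3(BJ)/def2-SVP. I take the new bonds next. The saddle point has C6-N7 with a bond order of 0.26 at the transition state and N1-C8 with a bond order of 0.22. C6-N7 has made 19% of its change in bond order, and N1-C8 has made 17% of its change in bond order. C6-N7 and N1-C8 are about equally far along at the transition state. I also note a synchronicity of 0.94 at the transition state. The two triple bonds of the drawing come next, and there I find C6-N2 with a bond order of 2.06 at the transition state and N7-C8 with a bond order of 2.60. This is an early transition state.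

Which way do the electrons go? Partner A has given up 0.14 e of charge at the transition state, and partner B has taken up 0.14 e of charge at the transition state. I check one atom on each side. On partner A, I read C6 with a charge of -0.03 e at the reactant end of the path and C6 with a charge of 0.11 e at the transition state. On partner B, I read N7 with a charge of -0.20 e at the reactant end of the path and N7 with a charge of -0.25 e at the transition state.

Now I turn to energies. The setting, unless another is named: electronic energy, M06-2X/def2-TZVP//B3LYP-D3(BJ)/def2-SVP, the gas phase, with a barrier measured from the complex of the two partners. What does the bending cost? The electronic distortion energy of partner A at B3LYP-D3(BJ)/def2-SVP in the gas phase, 13.1 kcal/mol, is larger than that of partner B, 2.8 kcal/mol. Against that cost I set what the bent partners get back from each other: an electronic interaction energy of -18.6 kcal/mol between the two distorted partners at the transition state at B3LYP-D3(BJ)/def2-SVP in the gas phase.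

How high is the climb? In the calculation it comes out as a barrier of 10.1 kcal/mol at M06-2X/def2-TZVP//B3LYP-D3(BJ)/def2-SVP in the gas phase, in electronic energy, above the complex of the two partners.

Where does the step end? The computed path closes the ring with a reaction energy of -88.0 kcal/mol at M06-2X/def2-TZVP//B3LYP-D3(BJ)/def2-SVP in the gas phase, in electronic energy, between the minima at the two ends of the path.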